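The ring in which the bonds change at the transition state holds six atoms, and the reaction as drawn shows which ones: `C/[CH:9]=[CH:8]/[CH2:1][O:2]/[CH:6]=[CH:7]/c1ccncc1>>C[C@H:9]([CH:8]=[CH2:1])[C@@H:7](c1ccncc1)[CH:6]=[O:2]`. Going round that ring at the saddle point, the atoms are O2, C6, C7, C9, C8 and C1, and its shape is a boat.

What does the starting ether hold? O2 links two carbon chains. On one side it carries C6, which is double-bonded to C7, and C7 bears a pyridine ring, attached through the ring carbon opposite the nitrogen. On the other side it carries the methylene C1, which is joined to C8. C8 is double-bonded to C9, and C9 bears a methyl group. C7 and C9 share no bond as drawn: they are the two ends of a six-atom stretch.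

Which bonds are made and lost outright? One bond forms and one breaks. C7-C9 forms, a new carbon-carbon bond between the two ends of the stretch. O2-C1 breaks, so the ether link is lost.

What becomes of the two double bonds? C6-O2 rises to a double bond and C7-C6 drops to a single bond, so C6 ends as the carbonyl carbon of an aldehyde. C1-C8 rises to a double bond and C8-C9 drops to a single bond, so C1 ends as the methylene end of a vinyl group.

What has been made? The product is an aldehyde in which C7 carries the pyridine ring and C6, and is joined to C9, which carries the methyl group and the vinyl group. C7 and C9 are both stereocentres as drawn. No atom leaves, so this is a Claisen rearrangement of an allyl vinyl ether, and the product is an isomer of the reactant.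

How high is the barrier to this boat?

Each number in a solvent rests on single points at the gas-phase geometries, in electronic energy at B3LYP-D3(BJ)/def2-SVP, and is set against the gas phase; the barrier is counted from the minimum at the reactant end of the path; up to 0.5 kcal/mol counts as about the same. For this passage through the boat, the calculation gives a barrier of 27.3 kcal/mol in the gas phase.

In acetonitrile the conductor-like model lowers the barrier by 1.4 kcal/mol and SMD lowers it by 0.6 kcal/mol. In toluene the conductor-like model lowers the barrier by 0.7 kcal/mol and SMD leaves it unchanged to the tenth of a kcal/mol: the second counts as about the same as in the gas phase. Acetonitrile leaves the barrier 0.7 kcal/mol below where toluene leaves it, both in the conductor-like model.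

By charge is meant the IAO charge. The labelled atoms are C1, O2, C6, C7, C8 and C9 as drawn, and at them C7-C9 forms, O2-C1 breaks, C6-O2 rises to a double bond, C1-C8 rises to a double bond, C7-C6 drops to a single bond and C8-C9 drops to a single bond. Signs aside, the labelled atoms bear 0.21 e more charge at the transition state than at the reactant end of the path. Of every 100 steps computed alike whose labelled atoms bear over 0.10 e more charge, signs aside, at the transition state, acetonitrile in the conductor-like model lowers the barrier in 64, leaves it about the same in 20 and raises it in 16: this step is one of the 64 with the lower barrier; in SMD acetonitrile lowers this step's barrier.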